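What sits on the reacting atoms? Look at the groups in the reaction as drawn: `C[C:2](C)=[N+:4](c1c(F)c(F)c(F)c(F)c1F)[BH3-:1]>>C[CH:2](C)[N:4](c1c(F)c(F)c(F)c(F)c1F)[BH2:1]`. The step drawn here, read from left to right, is a hydride shift from boron to carbon in the Lewis adduct of a borane and an imine. The step starts from the Lewis adduct of the borane and the imine, and the B-N bond stays; the saddle point and the path are computed here for that adduct alone, in the gas phase.

Start at boron: B1 has four partners, three hydrogens and N4, and the drawing gives it a formal minus charge. One of those hydrogens is H1, the atom that shifts. What is attached to N4? It has a double bond to C2, a single bond to B1 and a single bond to a pentafluorophenyl ring, and it bears a formal plus charge. That ring has six carbons: the one bonded to N4 carries no fluorine, and each of the other five carries one, including the two ring carbons right next to it. And C2? It carries two methyl groups and has no hydrogen on the left side of the drawing.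

Which bonds must change? H1 passes from B1 to C2, so B1-H1 breaks and H1-C2 forms. C2-N4 drops to a single bond. What do you read on the right? C2 has four single bonds, to the two methyl carbons, to the former H1 and to N4, which makes it the central carbon of an isopropyl group on nitrogen. B1 has three partners, two hydrogens and N4. The product carries no formal charges.

Every structure stays as optimised in the gas phase; a solvent model changes the energy alone; one level serves throughout, B3LYP-D3(BJ)/def2-SVP, and the energies are electronic; a barrier is counted from the reactant at its lowest located minimum. For this step the calculation gives a barrier of 26.7 kcal/mol in the gas phase and of 28.1 kcal/mol in a conductor-like polarizable continuum model of toluene: a change of +1.4 kcal/mol. Looking at all 108 counted steps of this class, the same change of medium shifts the barrier by +1.4 kcal/mol in the median, and by +1.0 kcal/mol to +1.8 kcal/mol in eight of ten; this step belongs to those counted and lies within that span. If a further step of this class is in question, to get the barrier in the conductor-like model of toluene, add 1.4 kcal/mol to the one in the gas phase, plus or minus 0.4 kcal/mol, the farthest that the span runs from its median; the margin is as wide as the shift scatters in the class and says nothing of a model's accuracy. Put to this step, the rule gives 26.7 kcal/mol plus 1.4 kcal/mol, or 28.1 kcal/mol: to the tenth the barrier computed in the conductor-like model of toluene; with nothing added the gap would be 1.4 kcal/mol.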